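The bonds to be made and broken in `FC(F)[C@@H:4]1[CH:9]=[CH:1][CH2:11][CH:10]=[CH:2]1>>FC(F)[c:4]1[cH:9][cH:1][cH:11][cH:10][cH:2]1.[H][H]` are these: H4-H11 forms, while H4-C4 and C11-H11 break. The step drawn here, read from left to right, is a loss of dihydrogen from a cyclohexa-1,4-diene to an arene. The reactant, `FC(F)[CH:4]1[CH:9]=[CH:1][CH2:11][CH:10]=[CH:2]1`, is a six-membered carbon ring with two ring double bonds, C9-C1 and C10-C2. Two saturated ring carbons, C4 and C11, separate these double bonds from each other. Three ring bonds link C4 to C11 along each path around the ring: C4-C9, C9-C1 and C1-C11 on one side, C4-C2, C10-C2 and C11-C10 on the other. C4 bears H4 and a difluoromethyl group, the one substituent on the ring. The carbon of that group bears two fluorine atoms and a hydrogen, and none of its bonds changes in the step as drawn. C11 bears H11 and a second hydrogen, which stays on the ring. C1, C2, C9 and C10 each bear one hydrogen in reactant and product alike. The two hydrogens that leave therefore come from two different ring carbons and end up bonded to each other. C4-C9, C4-C2, C1-C11 and C11-C10 are single bonds in the reactant and gain double-bond character. The bond order of C9-C1 and C10-C2, drawn double in the reactant, goes down. What is new in the product `FC(F)[c:4]1[cH:9][cH:1][cH:11][cH:10][cH:2]1` is the arene ring: C4 now bears the difluoromethyl group and no hydrogen, and C11 bears one hydrogen. The dihydrogen `[H][H]` stands apart as a separate neutral molecule. On geometries from B3LYP-D3(BJ)/def2-SVP throughout: electronic energies in the gas phase, with barriers from the reactant at its lowest located minimum. Between B3LYP-D3(BJ)/def2-SVP and ωB97M-V/def2-TZVP this step's barrier moves by +3.7 kcal/mol: from 47.9 kcal/mol to 51.6 kcal/mol. The 73 steps of its class computed alike show +3.6 kcal/mol in the median for that change, eight of ten between +3.2 kcal/mol and +4.0 kcal/mol: this step lies inside that span. In eight of ten or more of these steps the class's median, added to the barrier at B3LYP-D3(BJ)/def2-SVP, gave the barrier at ωB97M-V/def2-TZVP to within 0.4 kcal/mol: on a next step of the class computed alike allow for that much. For this step too the sum came within the allowance: 51.5 kcal/mol, 0.1 kcal/mol from its barrier at ωB97M-V/def2-TZVP.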